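The question: for the reaction `[C@H]1([N:1](C)[C@@H](CCC1)C[C@H](Cl)c1ccccc1)CC(c1ccccc1)=O.C[CH2:2][Br:4]>>C[N@@+:1]1([CH2:2]C)[C@@H](CC(=O)c2ccccc2)CCC[C@H]1C[C@H](Cl)c1ccccc1.[Br-:4]`, how high is the barrier, and how long are N1-C2 and C2-Br4 at the saddle?

The forecaster reasoned that two neutral molecules would become a cation and a bromide anion, so the transition state should be late and strongly polar. The forecaster expected the branches on the ring carbons beside N1 and the methyl group of the bromoethane to hinder the approach, and both effects should raise the barrier. The forecaster reasoned that the large, polarisable substrate might offset part of this by stabilising the separating charges, and that acidic hydrogens beside the ketone or the polar carbon-chlorine region might interact favourably with the bromide. The forecaster judged that bringing the two molecules together would add an entropy cost to the electronic barrier, and that the side chains would lose some freedom too. For C2-Br4, a late transition state should mean a bond greatly stretched from its normal length. The forecaster expected N1-C2 to be well formed but clearly longer than a finished ammonium bond, and the branches around N1 should keep it a little long.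

Now the structures as drawn. The bond N1-C2 forms and the bond C2-Br4 breaks. In the product, N1 bears four carbon substituents and a positive charge, and the bromine appears as the bromide anion.

The drawing shows a substitution of halide by a tertiary amine. OrbMol v2 (a neural network potential) provided both energies and geometries. Gas-phase free energy (low modes treated after Grimme, at 298 K and 1 atm) is meant, counted from the separate molecules, unless said otherwise. For this step the calculation returns a 38.1 kcal/mol barrier. The blind guess of 31.0 kcal/mol for the barrier was 7.1 kcal/mol too low. The path began from a single initial conformer.

Next come the two changing bonds, taken in the pictures on either side of the saddle point. The bromoethane has C2-Br4 of length 1.96 Å at the path's start, and the product has N1-C2 measuring 1.52 Å at the path's product end. GFN2-xTB yielded charges and Wiberg bond orders. The saddle point carries N1-C2 with a bond order of 0.33 at the saddle point and C2-Br4 with a bond order of 0.53. Of the two reactants, the substrate has given up charge at the saddle point, and the bromoethane has taken up charge at the transition state.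

That leaves the distances in this same structure. On the nitrogen side, the computed saddle point shows N1-C2 measuring 2.06 Å in the transition structure. The guess of 2.08 Å for N1-C2 turned out 0.02 Å too long. On the bromine side, the saddle point has C2-Br4 of length 2.54 Å at the saddle. The forecast of 2.58 Å for C2-Br4 came out 0.04 Å too long. The potential was fitted to ωB97M-V/def2-TZVPD.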